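`O=[S@:9](C1CCCC1)[O:6][CH2:8][CH:4]=[CH2:7]`

C7-S9 is the bond to form and C8-O6 is the bond to break in `O=[S@:9](C1CCCC1)[O:6][CH2:8][CH:4]=[CH2:7]>>O=[S@@:9](C1CCCC1)([CH2:7][CH:4]=[CH2:8])=[O:6]`.

As drawn, from left to right, this step is a [2,3] rearrangement of an allyl sulfinate to an allyl sulfone.

What is the molecule on the left? It is the allyl ester of a sulfinic acid. S9 carries a cyclopentyl ring, a doubly bonded oxygen without a label, and O6 by a single bond. O6 is bonded to the methylene carbon C8, C8 to the methine carbon C4, and C4 is doubly bonded to the methylene end C7.

What stands on the right? It is a sulfone. S9 carries the cyclopentyl ring, two doubly bonded oxygens, one of them O6, and the allyl group through C7. Here C7 is a methylene carbon singly bonded to C4, and C4 is doubly bonded to the methylene end C8.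

Which bonds are new and which are gone? C7-S9 is the new bond, and C8-O6 is lost. C4-C8 rises to a double bond, C7-C4 drops to a single bond, and O6-S9 rises to a double bond.

What do the reacting atoms make up? S9, O6, C8, C4 and C7 form a ring of five atoms at the transition state. S9 has three neighbours on the left and four on the right.

Each reaction energy is taken between the reactant and the product, each at its lowest located minimum; one set of geometries, optimised at B3LYP-D3(BJ)/def2-SVP, serves both levels; all energies are electronic energies in the gas phase.

This step's reaction energy is -11.1 kcal/mol at M06-2X/def2-TZVP and -13.5 kcal/mol at ωB97M-V/def2-TZVP, a shift of -2.4 kcal/mol.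

Among the 97 steps counted for this class, the same change of level shifts the reaction energy by -2.1 kcal/mol in the median, by -2.4 kcal/mol to -1.8 kcal/mol in eight of ten; this step, one of those counted, lies at the lower end of that span.

For a further step of this class, its reaction energy at M06-2X/def2-TZVP less 2.1 kcal/mol stands for the one at ωB97M-V/def2-TZVP, give or take 0.3 kcal/mol, that span's farthest reach from its median; what the margin covers is the shift's spread among the counted steps, not the error of either level.

Applied to this step, the rule turns -11.1 kcal/mol into -13.2 kcal/mol (less 2.1 kcal/mol), against -13.5 kcal/mol at ωB97M-V/def2-TZVP, 0.3 kcal/mol away, inside the margin.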